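`NC(=O)/[CH:2]=[CH:5]/[CH:7]=[CH:9]/CCC[CH:6]=[CH2:8]`

Start with what sits on the atoms that will react. C2 carries the amide group, and C5 and C7 next to it carry only hydrogen. C9 carries a chain of three methylene carbons, and that chain runs on to C6, whose double bond goes out to C8, a bare methylene end. The reaction as drawn is `NC(=O)/[CH:2]=[CH:5]/[CH:7]=[CH:9]/CCC[CH:6]=[CH2:8]>>NC(=O)[C@H:2]1[CH2:8][C@@H:6]2CCC[C@H:9]2[CH:7]=[CH:5]1`.

The step drawn here, read from left to right, is an intramolecular Diels-Alder reaction.

C9-C6 and C2-C8 are the new bonds. C5-C2, C9-C7 and C6-C8 each drop to a single bond, and C7-C5 rises to a double bond. The product has a six-membered ring with a five-membered ring fused to it. The saddle point in question is the trans one, s-cis at the carbonyl group on C2.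

The forecaster reasoned that the amide should give little help, since the alkene carries no activating group. It thought the tether would exact only a moderate penalty in the trans arrangement. The forecaster argued that the diene should give up part of its conjugation with the carbonyl group, and that this should push the barrier up a little. Holding both partners in one molecule was thought to put the barrier somewhat below the case of two separate molecules. The forecaster reasoned that trading two pi bonds for two sigma bonds should send the step well downhill, and that the trans-fused rings and the lost conjugation should give some of that back.

The level is ωB97M-V/def2-TZVP//B3LYP-D3(BJ)/def2-SVP in the gas phase, the energies are given in electronic energy and a barrier is counted from the reactant at its lowest located minimum, unless something else is named.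

For this closure the calculation gives a barrier of 28.4 kcal/mol at ωB97M-V/def2-TZVP//B3LYP-D3(BJ)/def2-SVP in the gas phase, in electronic energy, above the reactant at its lowest located minimum.

The blind forecast of 27.0 kcal/mol for the barrier in electronic energy above the reactant at its lowest located minimum at ωB97M-V/def2-TZVP//B3LYP-D3(BJ)/def2-SVP in the gas phase came out 1.4 kcal/mol too low, which counts as a hit.

With zero-point energy in the count, the climb stands at a barrier of 29.3 kcal/mol at ωB97M-V/def2-TZVP//B3LYP-D3(BJ)/def2-SVP in the gas phase, in electronic energy with zero-point energy, above the reactant at its lowest located minimum. Going from electronic energy to electronic energy with zero-point energy at B3LYP-D3(BJ)/def2-SVP in the gas phase moves the barrier, counted from the reactant at its lowest located minimum, by 0.9 kcal/mol: the two values count as about the same.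

The enthalpy of activation is the difference in heat content between the saddle point and the reactant, with zero-point and thermal energy counted in. That quantity comes out as a barrier of 27.9 kcal/mol at ωB97M-V/def2-TZVP//B3LYP-D3(BJ)/def2-SVP in the gas phase, in enthalpy, above the reactant at its lowest located minimum. Going from electronic energy to enthalpy at B3LYP-D3(BJ)/def2-SVP in the gas phase moves the barrier, counted from the reactant at its lowest located minimum, by 0.5 kcal/mol: the two values count as about the same.

Free energy is the figure a chemist planning a reaction tends to reach for, and here it is a barrier of 32.4 kcal/mol at ωB97M-V/def2-TZVP//B3LYP-D3(BJ)/def2-SVP in the gas phase, in free energy (harmonic, 1 atm), above the reactant at its lowest located minimum. Going from electronic energy to free energy (harmonic, 1 atm) at B3LYP-D3(BJ)/def2-SVP in the gas phase raises the barrier, counted from the reactant at its lowest located minimum, by 4.0 kcal/mol. With the low modes handled differently, the climb stands at a barrier of 31.3 kcal/mol at ωB97M-V/def2-TZVP//B3LYP-D3(BJ)/def2-SVP in the gas phase, in free energy (low modes after Grimme, 1 atm), above the reactant at its lowest located minimum. Changing the standard state leaves us with a barrier of 32.4 kcal/mol at ωB97M-V/def2-TZVP//B3LYP-D3(BJ)/def2-SVP in the gas phase, in free energy (harmonic, 1 M), above the reactant at its lowest located minimum, and with a barrier of 31.3 kcal/mol at ωB97M-V/def2-TZVP//B3LYP-D3(BJ)/def2-SVP in the gas phase, in free energy (low modes after Grimme, 1 M), above the reactant at its lowest located minimum.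

The same geometries can be scored again by other methods. The barrier in electronic energy above the reactant at its lowest located minimum in the gas phase, always with the saddle point and the minima on both sides as optimised at B3LYP-D3(BJ)/def2-SVP, comes to 24.1 kcal/mol at B3LYP-D3(BJ)/def2-SVP, 26.9 kcal/mol at B3LYP-D3(BJ)/def2-TZVP, 25.8 kcal/mol at M06-2X/6-31G(d), 29.4 kcal/mol at ωB97X-D/6-311+G(d,p) and 28.4 kcal/mol at ωB97M-V/def2-TZVP. Taking them one at a time, set against B3LYP-D3(BJ)/def2-SVP, B3LYP-D3(BJ)/def2-TZVP//B3LYP-D3(BJ)/def2-SVP raises the barrier, counted from the reactant at its lowest located minimum, by 2.8 kcal/mol; both barriers are in electronic energy in the gas phase. Next, set against B3LYP-D3(BJ)/def2-SVP, M06-2X/6-31G(d)//B3LYP-D3(BJ)/def2-SVP raises the barrier, counted from the reactant at its lowest located minimum, by 1.7 kcal/mol; both barriers are in electronic energy in the gas phase. Finally, set against B3LYP-D3(BJ)/def2-SVP, ωB97X-D/6-311+G(d,p)//B3LYP-D3(BJ)/def2-SVP raises the barrier, counted from the reactant at its lowest located minimum, by 5.3 kcal/mol; both barriers are in electronic energy in the gas phase.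

Now the far end of the path. The step lands at a reaction energy of -32.4 kcal/mol at ωB97M-V/def2-TZVP//B3LYP-D3(BJ)/def2-SVP in the gas phase, in electronic energy, between the reactant and the product, each at its lowest located minimum. The blind forecast of -37.0 kcal/mol for the reaction energy in electronic energy between the reactant and the product, each at its lowest located minimum at ωB97M-V/def2-TZVP//B3LYP-D3(BJ)/def2-SVP in the gas phase came out 4.6 kcal/mol too low. The path itself has a reaction energy of -36.0 kcal/mol at ωB97M-V/def2-TZVP//B3LYP-D3(BJ)/def2-SVP in the gas phase, in electronic energy, between the minima at the two ends of the path. A third figure is a reaction energy of -31.7 kcal/mol at B3LYP-D3(BJ)/def2-SVP in the gas phase, in electronic energy, between the minima at the two ends of the path.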